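Bonds to account for in `C[c:8]1[n:9][n:7](-c2c(F)c(F)c(F)c(F)c2F)[c:6](=O)[o:4]1>>C[C:8]#[N+:9][N-:7]c1c(F)c(F)c(F)c(F)c1F.O=[C:6]=[O:4]`: C8-O4 and N7-C6 have to break, in the same step, and no new bond forms between atoms that start apart. Reading the reactant `C[c:8]1[n:9][n:7](-c2c(F)c(F)c(F)c(F)c2F)[c:6](=O)[o:4]1` around its ring, for later me: C8 carries the methyl group and is joined to N9 and O4; N9 is joined to N7; N7 carries the pentafluorophenyl group and is joined to C6; C6 carries the carbonyl oxygen and is joined to O4. That makes a five-membered ring with two adjacent nitrogens and one ring oxygen. C8-O4 and N7-C6 are the two bonds that tie the C6-O4 unit into the ring. Cut both and the ring opens into two fragments. One fragment holds C6, O4 and the carbonyl oxygen, which is carbon dioxide, `O=[C:6]=[O:4]`. C6-O4 rises to a double bond there, and C6 ends up with two double bonds to oxygen. The other fragment is the open chain `C[C:8]#[N+:9][N-:7]c1c(F)c(F)c(F)c(F)c1F`, with C8, N9 and N7 in a row. C8-N9 is drawn as a triple bond in that chain, with a formal plus charge on N9 and a formal minus charge on N7. The chain is neutral overall, and so is the ring it came from. Everything else is a bystander as drawn. The methyl group stays on C8, the pentafluorophenyl group stays on N7 with all five fluorines in place, and the link between the two nitrogens stays in the chain. No hydrogen moves anywhere. Mass balance is easy to check: every heavy atom of the reactant turns up in one of the two products. That leaves one question for the calculation: how high is the saddle point of this step?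

No structure was relaxed in a solvent: each number there rests on single points at the gas-phase geometries and is set against the gas phase; energies are electronic, at B3LYP-D3(BJ)/def2-SVP, the barrier counted from the minimum at the reactant end of the path; 0.5 kcal/mol or less counts as about the same. The calculation finds a barrier of 50.9 kcal/mol in the gas phase for this step. In the conductor-like model acetonitrile lowers the barrier by 3.6 kcal/mol and toluene lowers it by 1.9 kcal/mol. In SMD acetonitrile lowers the barrier by 3.4 kcal/mol and toluene lowers it by 1.8 kcal/mol. Which of the two continuum models is used, the conductor-like one or SMD, moves the barrier by no more than 0.5 kcal/mol for either solvent. Charges are IAO charges. The labelled atoms are the ring atoms of the reactant as drawn, C8, N9, N7, C6 and O4: C8-O4 and N7-C6 break, while C8-N9 and C6-O4 gain bond order. The labelled atoms bear about as much charge, whatever its sign, at the transition state as at the reactant end of the path. Of every 100 steps computed alike whose labelled atoms bear about as much charge, signs aside, at the transition state, acetonitrile in the conductor-like model lowers the barrier in 46, leaves it about the same in 36 and raises it in 18: this step is one of the 46 with the lower barrier; in SMD acetonitrile lowers this step's barrier.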